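`CC1(C2CC2)CC[C:4](=[O+:1][O-:9])CC1`

Which bonds have to be made and broken among C4, O1 and O9 in `CC1(C2CC2)CC[C:4](=[O+:1][O-:9])CC1>>CC1(C2CC2)CC[C:4]2(CC1)[O:1][O:9]2`?

As drawn, from left to right, this step is a closure of a carbonyl oxide to a dioxirane.

C4-O9 forms, and C4-O1 drops to a single bond. The drawing has no bond that breaks.

What does the reactant carry at these atoms? C4 is a member of a six-membered carbon ring, bears no hydrogen and has two ring methylene groups as neighbours. Its double bond to O1 stands outside that ring. O1 bears the formal positive charge. O9 is a terminal oxygen, bonded to O1 alone, and bears the formal negative charge.

What else stands on the ring? The ring carbon across from C4 bears a methyl group and a cyclopropyl group.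

What is new in the product? A three-membered ring of C4, O1 and O9 shares C4 with the six-membered ring. C4 now bears two oxygen atoms through single bonds, and neither oxygen bears a formal charge.

Both barriers start from the reactant at its lowest located minimum; B3LYP-D3(BJ)/def2-SVP, gas phase, is the level of geometries, harmonic frequencies and energies alike; in this class one molecule passes through the saddle point. At absolute zero the vibrations still hold energy, the zero-point energy; its change up to the saddle point corrects the electronic barrier. This step shows 21.8 kcal/mol as electronic barrier and 21.3 kcal/mol with zero-point energy, hence a correction of -0.5 kcal/mol. -0.9 kcal/mol is the median correction over 32 of the class's steps, and -1.4 kcal/mol to -0.7 kcal/mol holds four in five of them; the step told here lies over that range. On a further step of the class take 0.9 kcal/mol off the electronic barrier and keep a margin of 0.5 kcal/mol: that held in at least four of five counted steps. For this step the median correction gives 20.9 kcal/mol, the computed barrier 21.3 kcal/mol: a gap of 0.4 kcal/mol, inside the margin; the margin is the longer of that range's two sides from the median, so a step beyond the end nearer the median can still lie inside it.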